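`COC(=O)C[C:9](=[CH2:4])[CH2:2][B-:1](F)(F)[N+:8](C)=[CH2:7]`

C4-C7 has to form and C2-B1 has to break in `COC(=O)C[C:9](=[CH2:4])[CH2:2][B-:1](F)(F)[N+:8](C)=[CH2:7]>>COC(=O)C[C:9]([CH2:4][CH2:7][N:8](C)[B:1](F)F)=[CH2:2]`. The step drawn here, read from left to right, is a transfer of the allyl group from boron to the imine carbon within the adduct of an allylborane with an imine, over a ring of six, giving an aminoborane.

Reading the drawing: in the reactant B1 carries the negative formal charge and N8 the positive one, and C7 is the methylene end of the N8-C7 double bond. C2 sits on B1 and is joined to C9, and C9 holds the methylene C4 through a double bond. In the product, boron and nitrogen carry no formal charge. C4-C9 drops to a single bond, C9-C2 rises to a double bond, and N8-C7 drops to a single bond.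

The saddle point and the minima on both sides were optimised at B3LYP-D3(BJ)/def2-SVP in gas phase, and every other level here is a single point on those geometries. At the saddle point the reacting atoms form a ring of six atoms, a chair.

Open questions for my notes: what does the barrier come to at each level? How far from the geometry's own number does each single point land, and in which direction? What does each level give for the reaction energy?

Convention first: what follows is electronic energy at B3LYP-D3(BJ)/def2-SVP in the gas phase, with each barrier counted from the reactant at its lowest located minimum, wherever nothing else is named.

The starting figure for the step is a barrier of 6.6 kcal/mol at B3LYP-D3(BJ)/def2-SVP in the gas phase, in electronic energy, above the reactant at its lowest located minimum, and the step comes with a -21.0 kcal/mol reaction energy at B3LYP-D3(BJ)/def2-SVP in the gas phase, in electronic energy, between the reactant and the product, each at its lowest located minimum.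

Next, the same functional with another basis set. Here the step has a barrier of 8.1 kcal/mol at B3LYP-D3(BJ)/def2-TZVP//B3LYP-D3(BJ)/def2-SVP in the gas phase, in electronic energy, above the reactant at its lowest located minimum, along with a -20.6 kcal/mol reaction energy at B3LYP-D3(BJ)/def2-TZVP//B3LYP-D3(BJ)/def2-SVP in the gas phase, in electronic energy, between the reactant and the product, each at its lowest located minimum. Set against B3LYP-D3(BJ)/def2-SVP, B3LYP-D3(BJ)/def2-TZVP//B3LYP-D3(BJ)/def2-SVP raises the barrier, counted from the reactant at its lowest located minimum, by 1.5 kcal/mol; both barriers are in electronic energy in the gas phase.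

Now back to the first basis set with another functional. This single point gives a barrier of 4.5 kcal/mol at PBE0-D3(BJ)/def2-SVP//B3LYP-D3(BJ)/def2-SVP in the gas phase, in electronic energy, above the reactant at its lowest located minimum, along with a -22.4 kcal/mol reaction energy at PBE0-D3(BJ)/def2-SVP//B3LYP-D3(BJ)/def2-SVP in the gas phase, in electronic energy, between the reactant and the product, each at its lowest located minimum. Set against B3LYP-D3(BJ)/def2-SVP, PBE0-D3(BJ)/def2-SVP//B3LYP-D3(BJ)/def2-SVP lowers the barrier, counted from the reactant at its lowest located minimum, by 2.1 kcal/mol; both barriers are in electronic energy in the gas phase.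

Third functional, same basis set again. The step has a barrier of 8.1 kcal/mol at ωB97X-D/def2-SVP//B3LYP-D3(BJ)/def2-SVP in the gas phase, in electronic energy, above the reactant at its lowest located minimum, along with a -23.5 kcal/mol reaction energy at ωB97X-D/def2-SVP//B3LYP-D3(BJ)/def2-SVP in the gas phase, in electronic energy, between the reactant and the product, each at its lowest located minimum. Set against B3LYP-D3(BJ)/def2-SVP, ωB97X-D/def2-SVP//B3LYP-D3(BJ)/def2-SVP raises the barrier, counted from the reactant at its lowest located minimum, by 1.5 kcal/mol; both barriers are in electronic energy in the gas phase.

Then that functional with a different basis set. This single point gives a barrier of 9.6 kcal/mol at ωB97X-D/6-311+G(d,p)//B3LYP-D3(BJ)/def2-SVP in the gas phase, in electronic energy, above the reactant at its lowest located minimum, along with a -21.8 kcal/mol reaction energy at ωB97X-D/6-311+G(d,p)//B3LYP-D3(BJ)/def2-SVP in the gas phase, in electronic energy, between the reactant and the product, each at its lowest located minimum. Set against B3LYP-D3(BJ)/def2-SVP, ωB97X-D/6-311+G(d,p)//B3LYP-D3(BJ)/def2-SVP raises the barrier, counted from the reactant at its lowest located minimum, by 3.0 kcal/mol; both barriers are in electronic energy in the gas phase.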